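`[Ru:2]<-1([Cl])(=[CH:3]C)(<-[C]2N(c3c(cccc3C)C)C=CN2c2c(cccc2C)C)([Cl])<-[CH:1](=[CH2:4]1)CC(/C=C1\[C@@H](CCC1=O)C(=C)C)(C)C`

Start with what doesn't change: the chain on C1 rides through untouched, with its quaternary carbon and methyl groups, an alkene joined to a cyclopentanone ring, and an isopropenyl group on that ring. The methyl on C3 stays put too. The step: `[Ru:2]<-1([Cl])(=[CH:3]C)(<-[C]2N(c3c(cccc3C)C)C=CN2c2c(cccc2C)C)([Cl])<-[CH:1](=[CH2:4]1)CC(/C=C1\[C@@H](CCC1=O)C(=C)C)(C)C>>[Ru:2]1([Cl])([Cl])([C@H:1](CC(/C=C2/C(CC[C@H]2C(C)=C)=O)(C)C)[CH2:4][C@H:3]1C)<-[C]1N(C=CN1c1c(C)cccc1C)c1c(cccc1C)C`. In the starting complex Ru2 carries a dixylyl imidazolylidene carbene and two chloride ligands. What happens here is the closure of a four-membered ring from a ruthenium carbene and a bound alkene. As drawn, C3-C4 forms; the side-on hold of the alkene gives way to a bond from C1 to Ru2. OrbMol v2 (a neural network potential) gave both geometries and energies; OrbMol v2 approximates ωB97M-V/def2-TZVPD; a small network taught at that level on similar steps corrected both geometries and energies. All three points were computed with paired spins, as a singlet.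

The forecaster was given the drawing, the kind of step, the method and a note on the starting form, and no number. The forecaster saw an electron-poor metal fragment already holding both partners and judged that little reorganisation was needed. The alkene C1-C4 was pictured tilting and sliding while C3 swung towards the methylene C4, and the new bond forming at that unsubstituted, least hindered carbon argued for a low barrier and an early-to-middle saddle point. The strong donor carbene was taken to keep the metal rich enough to push density from the metal-carbene bond into the empty orbital of the alkene, while the chlorides were taken to support the metal in the ring. Against that, the methyl on C3 and the bulky chain on C1 were thought to press on the xylyl rings and the chlorides as the ring contracted, lifting the barrier above the parent ethylene case and removing most of the usual downhill drive. The methyl also stabilised the carbene somewhat, a gain lost on closure. With ring strain set against sigma bonds replacing pi bonds, the forecaster settled on a roughly thermoneutral step, slightly uphill, with a forming bond of a length typical for this closure.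

Barriers count from the first minimum, as gas-phase electronic energy. The calculation lands on a barrier of 2.2 kcal/mol. The barrier belongs to a single starting conformer. The guess for the barrier, 8.5 kcal/mol, ended up 6.3 kcal/mol too high. The end lies 2.2 kcal/mol below the start. The guess for the end minus the start, 1.0 kcal/mol, lay 3.2 kcal/mol too high. The electronic energies hold no zero-point energy. One barrier of the step, forward or back, is near the method's error.

Now the geometry. At the transition state C3-C4 is 2.11 Å, in the second minimum 1.60 Å. On C3-C4 in the transition state the forecaster offered 2.10 Å, which is 0.01 Å too short. C1-C4 passes from 1.36 Å in the first minimum to 1.42 Å in the transition state and to 1.58 Å in the second minimum. At the transition state Ru2-C1 is 2.12 Å, in the second minimum 1.95 Å. Ru2-C4 goes from 2.26 Å at the saddle to 2.19 Å in the second minimum. The drawing omits it, but at the end C4 is in contact with Ru2. At the transition state Ru2-C3 stands at 1.84 Å; it is 1.81 Å in the first minimum and 1.95 Å in the second minimum. The angle C3-Ru2-C1 is 109° in the first minimum, 97° in the transition structure and 89° in the second minimum. Only this step of the cycle was calculated.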